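Student: Which bonds change when this hydroxy aldehyde splits into an alkene and an acid, and what margin do I keep on the barrier of a further step like it?

Tutor: Begin with the drawing, `C[C@H:6]([OH:1])[CH2:3][CH:4]=O>>C[CH:6]=[CH2:3].O=[CH:4][OH:1]`. The reactant carries a hydroxyl group, O1 with its hydrogen, on C6, a stereocentre that also bears a methyl group and a hydrogen. C4 is the aldehyde carbon, with its carbonyl oxygen and its hydrogen. Between them stands C3, a methylene group bonded to both C6 and C4. The class of this step gathers steps that start from one molecule, drawn from two public data sets and recomputed at one level, in each of which, as here, a carbon-oxygen bond forms, a carbon-carbon bond breaks, a carbon-oxygen bond breaks and a carbon-carbon single bond becomes a double bond. For the class it counts which bonds change and which of them share an atom, nothing else in the molecule; no member has more than 10 non-hydrogen atoms.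

All the changes lie among O1, C6, C3 and C4. O1 is bonded to C6 in the reactant and to C4 in the acid: C4-O1 forms and C6-O1 breaks. C3 loses its link to the aldehyde carbon as C3-C4 breaks. C6-C3, a single bond in the reactant, rises to a double bond. At the saddle point the reacting atoms O1, C6, C3 and C4 form a ring of four atoms. The products are propene and formic acid. In propene the new double bond joins C6, bearing the methyl group and a hydrogen, to C3, now a methylene end, and C6 is no longer a stereocentre. In formic acid C4 bears the carbonyl oxygen, a hydrogen and the hydroxyl group of O1.

Both barriers count from the minimum at the reactant end of the path, at B3LYP-D3(BJ)/def2-SVP, with geometries and harmonic frequencies of that level, as an ideal gas at 298.15 K and 1 atm; in this class one molecule passes through the saddle point. From electronic to Gibbs free energy a barrier adds three changes: zero-point energy, thermal enthalpy, and entropy times minus the temperature. This step's barrier: 59.4 kcal/mol in electronic energy, 57.4 kcal/mol in free energy; the correction is -2.0 kcal/mol. 325 of this class's steps give a median correction of -2.8 kcal/mol; their middle four fifths span -4.6 kcal/mol to -1.5 kcal/mol; the step told here lies inside that range. To estimate a further step of this class, take 2.8 kcal/mol off its electronic barrier and expect to be within 1.8 kcal/mol, as for at least four in five counted steps. What the median correction gives here, 56.6 kcal/mol, misses the computed 57.4 kcal/mol by 0.8 kcal/mol: inside the margin.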